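Question: for the step `O=[c:5]1[o:3][n:7][c:9](-[c:6]2cccc(-c3ccccn3)c2)[o:4]1>>O=[C:5]=[O:3].c1ccc(-c2ccc[c:6]([N:7]=[C:9]=[O:4])c2)nc1`, how high is the barrier at each level of theory, what reaction energy goes with it, and how far do the barriers differ from level to level?

The answer starts from the groups on the reacting atoms. The reactant `O=[c:5]1[o:3][n:7][c:9](-[c:6]2cccc(-c3ccccn3)c2)[o:4]1` holds a ring of five atoms: C5, O3, N7, C9 and O4. C5 carries a carbonyl oxygen outside the ring and is bonded to both O3 and O4. O3 is bonded to N7, and N7 to C9. C9 bears the aryl ring through C6, and that aryl ring carries a pyridyl group in the meta position to C6.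

Setting the two sides against each other gives the bond changes. N7-O3 breaks and C5-O4 breaks, so C5 leaves with O3 and its carbonyl oxygen. C6-C9 breaks and C6-N7 forms, so the aryl ring ends up on N7. O3-C5 rises to a double bond, and C9-O4 rises to a double bond. As drawn, from left to right, this step is a loss of carbon dioxide from a dioxazolone to an isocyanate (the Lossen type).

The saddle point and the minima on both sides were optimised at B3LYP-D3(BJ)/def2-SVP, and every other level is a single point on those geometries. The drawing leaves the energies open. How high is the barrier at each level? What reaction energy belongs to each? By how much does each single-point barrier differ from the barrier at the level of the geometries?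

The setting, unless another is named: electronic energy, B3LYP-D3(BJ)/def2-SVP, the gas phase, with a barrier measured from the reactant at its lowest located minimum. In the calculation, the step has a barrier of 42.3 kcal/mol in electronic energy above the reactant at its lowest located minimum at B3LYP-D3(BJ)/def2-SVP in the gas phase. The first single point gives a barrier of 41.1 kcal/mol in electronic energy above the reactant at its lowest located minimum at B3LYP-D3(BJ)/6-31G(d)//B3LYP-D3(BJ)/def2-SVP in the gas phase. Another basis set gives a barrier of 37.8 kcal/mol in electronic energy above the reactant at its lowest located minimum at B3LYP-D3(BJ)/def2-TZVP//B3LYP-D3(BJ)/def2-SVP in the gas phase. The remaining level of the series yields a barrier of 43.3 kcal/mol in electronic energy above the reactant at its lowest located minimum at ωB97X-D/6-311+G(d,p)//B3LYP-D3(BJ)/def2-SVP in the gas phase.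

Now the two sides of the step, with carbon dioxide `O=C=O` and the isocyanate `O=C=Nc1cccc(-c2ccccn2)c1` on the right. The computed starting figure is a -40.8 kcal/mol reaction energy in electronic energy between the separate, relaxed molecules of the two sides at B3LYP-D3(BJ)/def2-SVP in the gas phase. The first single point yields a -35.6 kcal/mol reaction energy in electronic energy between the separate, relaxed molecules of the two sides at B3LYP-D3(BJ)/6-31G(d)//B3LYP-D3(BJ)/def2-SVP in the gas phase. The next entry is a -44.6 kcal/mol reaction energy in electronic energy between the separate, relaxed molecules of the two sides at B3LYP-D3(BJ)/def2-TZVP//B3LYP-D3(BJ)/def2-SVP in the gas phase. The series closes with a -44.1 kcal/mol reaction energy in electronic energy between the separate, relaxed molecules of the two sides at ωB97X-D/6-311+G(d,p)//B3LYP-D3(BJ)/def2-SVP in the gas phase.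

That leaves the shifts in the barrier against the level of the geometries, taken in the same order of levels. In electronic energy in the gas phase, the change from B3LYP-D3(BJ)/def2-SVP to B3LYP-D3(BJ)/6-31G(d)//B3LYP-D3(BJ)/def2-SVP lowers the barrier, counted from the reactant at its lowest located minimum, by 1.2 kcal/mol. In electronic energy in the gas phase, the change from B3LYP-D3(BJ)/def2-SVP to B3LYP-D3(BJ)/def2-TZVP//B3LYP-D3(BJ)/def2-SVP lowers the barrier, counted from the reactant at its lowest located minimum, by 4.5 kcal/mol.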